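Chlorine and a phenyl group sit at the two ends of one reactant, and a methoxy group and a methyl group at the two ends of the other: `Cl[C:2]#[N+:7][N-:3]c1ccccc1.CO[C:1]#[C:4]C>>CO[c:1]1[c:2](Cl)[n:7][n:3](-c2ccccc2)[c:4]1C`. As drawn, from left to right, this step is a 1,3-dipolar cycloaddition of a nitrile imine to an alkyne. The nitrile imine `Cl[C:2]#[N+:7][N-:3]c1ccccc1` has a chain of three reacting atoms: C2, N7 and N3. C2 carries the chlorine and is joined by a triple bond to N7, which has no substituent and bears a formal positive charge. N3 carries the phenyl group and bears a formal negative charge. The alkyne `C[C:4]#[C:1]OC` has its triple bond between C1 and C4; C1 carries the methoxy group through its oxygen, and C4 carries the methyl group. The two ends of the alkyne carry different groups, and the drawing pairs them with the ends of the nitrile imine in one particular way. C2-C1 forms between the chlorine-bearing carbon and the methoxy-bearing carbon, and N3-C4 forms between the phenyl-bearing nitrogen and the methyl-bearing carbon. These two new bonds close a five-membered ring of C1, C2, N7, N3 and C4 in the product `CO[c:1]1[c:2](Cl)[n:7][n:3](-c2ccccc2)[c:4]1C`. C2-N7 and C1-C4, each triple in its reactant, are ring bonds in that product, and its drawing has no formal charge on N7 or N3. Barriers are told in electronic energy, at B3LYP-D3(BJ)/def2-SVP; the zero of every barrier is the separated molecules; every structure stays as optimised in the gas phase; a solvent model changes the energy alone. This step's barrier is 2.5 kcal/mol in the gas phase and 3.4 kcal/mol in a conductor-like polarizable continuum model of toluene; the shift with the change of medium is +0.9 kcal/mol. Across the 341 steps counted in this class, this change of medium moves the barrier by +1.2 kcal/mol in the median; +0.8 kcal/mol to +1.7 kcal/mol covers eight of ten steps; this step belongs to those counted and lies within that span. For a further step that belongs to this class, its barrier in the gas phase plus 1.2 kcal/mol stands for the one in the conductor-like model of toluene; the margin that goes with the estimate is 0.5 kcal/mol, the span's greatest distance from the median; the margin speaks of the shift alone and leaves open whether the continuum model is right. Carried out on this step, the rule gives 2.5 kcal/mol plus 1.2 kcal/mol, that is 3.7 kcal/mol; in the conductor-like model of toluene the calculation finds 3.4 kcal/mol, and that leaves 0.3 kcal/mol, inside the margin; had nothing been added, 0.9 kcal/mol would lie between the two.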